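Look at the groups on the five-membered ring in `COc1cccc(-[n:1]2[n:7][c:3](C)[o:4][c:9]2=O)c1>>COc1cccc([N-:1][N+:7]#[C:3]C)c1.O=[C:9]=[O:4]`: a phenyl ring sits on N1, a methyl group on C3 and a carbonyl oxygen on C9. As drawn, from left to right, this step is a loss of carbon dioxide from a 1,3,4-oxadiazol-2(3H)-one to a nitrile imine.

So what have you got on the left? One neutral molecule, with no formal charge anywhere. Walk round its ring and you pass N1, N7, C3, O4 and C9, and then you are back at N1. The phenyl ring carries a methoxy group meta to its bond to N1, and no bond of that group changes in this step. N1 has three neighbours: the phenyl carbon, N7 and C9. N7 carries no substituent at all; its neighbours are N1 and C3. C3 is drawn with a double bond to N7, and it also holds O4 and the methyl group. O4 bridges C3 and C9.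

Which bonds have to go? Two of them: C3-O4 breaks and N1-C9 breaks. Those two breaks release C9, O4 and the carbonyl oxygen as one unit, and the ring is gone. What becomes of that unit? C9-O4 rises to a double bond, and C9 now bears two double bonds to oxygen, which makes it carbon dioxide. What stays behind? An open chain of three atoms, with the methyl group at the C3 end and the phenyl ring at the N1 end. C3-N7 is drawn as a triple bond, N7 bears a formal positive charge and N1 bears a formal negative charge.

Both barriers are electronic energies in the gas phase, counted from the reactant at its lowest located minimum, on geometries from B3LYP-D3(BJ)/def2-SVP. This step's barrier is 58.8 kcal/mol at M06-2X/def2-TZVP and 59.4 kcal/mol at ωB97M-V/def2-TZVP: it moves by +0.6 kcal/mol. Eight of ten of the 54 steps of its class computed alike show a move between +0.5 kcal/mol and +1.4 kcal/mol, with a median of +0.7 kcal/mol: this step lies inside that span. For a next step of this class computed alike: add the class's median to the barrier at M06-2X/def2-TZVP and allow for 0.7 kcal/mol: in eight of ten or more of these steps the sum lay that near the barrier at ωB97M-V/def2-TZVP. For this step the sum is 59.5 kcal/mol and the barrier at ωB97M-V/def2-TZVP 59.4 kcal/mol: 0.1 kcal/mol apart, within the allowance; with nothing added the two barriers lie 0.6 kcal/mol apart; this step is itself among the 54 steps counted.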